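`CCO[C:9]1=[CH:8][C@@H:4](c2ccccc2)[S:7](=O)(=O)[CH2:1]1`

How high is the barrier of the step below, and how does the quoted value change with the kind of energy, the level of theory and the solvent model?

In the reactant, S7 carries two oxo groups and sits in a five-membered ring between C1 and C4. C4 bears a phenyl group and C1 is a methylene carbon. C9, the ring neighbour of C1, bears an ethoxy group and is joined to C8 by a double bond. The step runs as `CCO[C:9]1=[CH:8][C@@H:4](c2ccccc2)[S:7](=O)(=O)[CH2:1]1>>CCO[C:9](/[CH:8]=[CH:4]/c1ccccc1)=[CH2:1].O=[S:7]=O`. The step drawn here, read from left to right, is a cheletropic loss of sulfur dioxide from a 3-sulfolene to a diene. C4-S7 and C1-S7 break and sulfur dioxide leaves. C4-C8 rises to a double bond, C9-C1 rises to a double bond and C8-C9 drops to a single bond.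

The forecaster reasoned that the phenyl group would be the more important substituent. It reasoned that the developing p orbital at C4 would conjugate with the phenyl ring and weaken the breaking C4-S7 bond. The ethoxy group on C9 should ease the cleavage slightly and help the forming diene. Both effects should lower the barrier and make the extrusion less uphill. The forecaster reasoned that the step would still trade two carbon-sulfur bonds for one new pi bond and free sulfur dioxide. It expected a net loss of bonding in electronic energy. The forecaster expected a clearly endothermic reaction energy moderated by conjugation.

To put numbers on the step, unless something else is named, an energy here is an electronic energy at ωB97M-V/def2-TZVP on geometries from B3LYP-D3(BJ)/def2-SVP in the gas phase, and a barrier is counted from the reactant at its lowest located minimum. The calculation finds a 29.5 kcal/mol barrier in electronic energy above the reactant at its lowest located minimum at ωB97M-V/def2-TZVP//B3LYP-D3(BJ)/def2-SVP in the gas phase. The blind forecast of 32.0 kcal/mol for the barrier in electronic energy above the reactant at its lowest located minimum at ωB97M-V/def2-TZVP//B3LYP-D3(BJ)/def2-SVP in the gas phase was 2.5 kcal/mol too high.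

Zero-point energy is the energy of vibration that every molecule keeps in its lowest vibrational state. With this term included, the step has a 28.1 kcal/mol barrier in electronic energy with zero-point energy above the reactant at its lowest located minimum at ωB97M-V/def2-TZVP//B3LYP-D3(BJ)/def2-SVP in the gas phase. Enthalpy brings a 28.2 kcal/mol barrier in enthalpy above the reactant at its lowest located minimum at ωB97M-V/def2-TZVP//B3LYP-D3(BJ)/def2-SVP in the gas phase. For free energy, the figure is a 28.1 kcal/mol barrier in free energy (low modes after Grimme, 1 atm) above the reactant at its lowest located minimum at ωB97M-V/def2-TZVP//B3LYP-D3(BJ)/def2-SVP in the gas phase.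

The next variable is the level of theory, on unchanged geometries. With the saddle point and the minima on both sides kept as optimised at B3LYP-D3(BJ)/def2-SVP, the barrier in electronic energy above the reactant at its lowest located minimum in the gas phase comes to 15.3 kcal/mol at B3LYP-D3(BJ)/def2-SVP, 17.0 kcal/mol at B3LYP/6-31G(d), 24.2 kcal/mol at M06-2X/6-311+G(d,p), 24.3 kcal/mol at ωB97X-D/6-311+G(d,p) and 29.5 kcal/mol at ωB97M-V/def2-TZVP.

The continuum solvent models come last. Going from the gas phase to the SMD (solvation model based on density) continuum model of acetonitrile at B3LYP-D3(BJ)/def2-SVP, in electronic energy, moves the barrier, counted from the reactant at its lowest located minimum, by 0.5 kcal/mol, which counts as about the same. For the second solvent, going from the gas phase to the SMD (solvation model based on density) continuum model of toluene at B3LYP-D3(BJ)/def2-SVP, in electronic energy, moves the barrier, counted from the reactant at its lowest located minimum, by 0.1 kcal/mol, which counts as about the same.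

What remains is where the step leads. The path ends with a reaction energy of 8.0 kcal/mol in electronic energy between the minima at the two ends of the path at ωB97M-V/def2-TZVP//B3LYP-D3(BJ)/def2-SVP in the gas phase. Beside this stands a reaction energy of 14.3 kcal/mol in electronic energy between the separate, relaxed molecules of the two sides at ωB97M-V/def2-TZVP//B3LYP-D3(BJ)/def2-SVP in the gas phase. The blind forecast of 13.0 kcal/mol for the reaction energy in electronic energy between the separate, relaxed molecules of the two sides at ωB97M-V/def2-TZVP//B3LYP-D3(BJ)/def2-SVP in the gas phase was 1.3 kcal/mol too low, which counts as a hit.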